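Let us start with what stands on the board, `C=N[CH:1]([OH:2])[C:5](=C)[CH:6]=[O:7]`. C1 carries a hydrogen, the hydroxyl group made of O2 and H2, and an imine nitrogen that ends in a methylene. C1 is also joined to C5. C5 bears a terminal methylene and the aldehyde group, whose carbon is C6 and whose oxygen is O7. On the product side we have two molecules, `C=[C:5]=[CH:6][OH:7]` and `C=N[CH:1]=[O:2]`.

Now the bookkeeping. O7-H2 forms. O2-H2 breaks, and C5-C1 breaks. C1-O2 rises to a double bond, C6-C5 rises to a double bond, and C6-O7 drops to a single bond. If we walk from H2 through O2, C1, C5, C6 and O7, we close a loop, so the reacting atoms at the transition state form a ring of six atoms.

Before any number goes up, we recall what a forecaster made of these drawings alone. The forecaster reasoned that the hydrogen could pass across the ring while the carbon-carbon bond gives way, and it expected all of this to run through a single transition state with no intermediate on the way. The forecaster judged the two fragments to lie above the reactant in energy, so it expected a transition state past the midpoint of the bond changes. The forecaster thought that moving a hydrogen between two oxygens would cost less than cleaving a carbon-carbon sigma bond, so it expected O7-H2 to change before C5-C1. The forecaster argued that a fragmentation with an unfavourable energy balance should meet a high barrier, and it guessed a value for it.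

Now we follow the path itself, and we need two conventions on the board. For the energies, what follows is electronic energy at B3LYP-D3(BJ)/def2-SVP in the gas phase wherever nothing else is named, with each barrier counted from the minimum at the reactant end of the path. For the bonds, the bond orders are of Wiberg's kind, in the IAO basis.

We look at the three bonds that are made or broken, at a point in the opening part of the stretch: at 25% of the stretch of the path in which the bonds change the electronic energy at B3LYP-D3(BJ)/def2-SVP in the gas phase is 22.3 kcal/mol above the minimum at the reactant end of the path, with O7-H2 at 1.57 Å (bond order 0.13), O2-H2 at 0.98 Å (0.73), C5-C1 at 1.77 Å (0.83).

Where does the top of the path lie? In the calculation, the transition state comes at 60% of the stretch of the path in which the bonds change. On the position, the blind forecast that the transition state would be late holds: judged by how far the bond changes have come, the transition state is late.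

What does the top cost? The path's own summit is a barrier in electronic energy above the minimum at the reactant end of the path at B3LYP-D3(BJ)/def2-SVP in the gas phase that comes to 45.2 kcal/mol. A single-point energy on the same geometries yields a barrier in electronic energy above the minimum at the reactant end of the path at ωB97M-V/def2-TZVP//B3LYP-D3(BJ)/def2-SVP in the gas phase that comes to 52.4 kcal/mol. The blind forecast of 40.0 kcal/mol for the barrier in electronic energy above the minimum at the reactant end of the path at B3LYP-D3(BJ)/def2-SVP in the gas phase came out 5.2 kcal/mol too low.

Next we ask how the changes are spread over the path. The blind forecast that the path would run in one stage holds: along the path the bonds change in one stage. As to the sequence of hydrogen transfer and cleavage, the forecast that O7-H2 would change before C5-C1 along the path stays open: the calculation does not settle it.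

What remains is the product end, where we look at the same three bonds once again, with the two fragments still beside each other: at 97% of the stretch of the path in which the bonds change the electronic energy at B3LYP-D3(BJ)/def2-SVP in the gas phase is 36.1 kcal/mol above the minimum at the reactant end of the path, with O7-H2 at 0.99 Å (bond order 0.72), O2-H2 at 1.60 Å (0.13), C5-C1 at 2.47 Å (0.08).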